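The reactant `CO/[CH:7]=[CH:5]/[O:2][CH2:4][CH:3]=[CH2:8]` is an allyl vinyl ether. O2 joins two parts of the chain. On one side it is bonded to the vinylic carbon C5, which is doubly bonded to C7, and C7 carries a methoxy group. On the other side O2 is bonded to the methylene carbon C4, which is followed by C3 and the terminal methylene C8.

Which bonds must change to reach `CO[C@@H:7]([CH2:8][CH:3]=[CH2:4])[CH:5]=[O:2]`? C7 and C8 are the two ends of the six-atom chain, and the new bond C7-C8 forms between them. In the middle of the chain, O2-C4 breaks.

What happens to the four bonds that remain? C5-O2 rises to a double bond, and an aldehyde results. C7-C5 drops to a single bond. In the allyl part, C4-C3 rises to a double bond, and C3-C8 drops to a single bond. C7 ends with four different groups and is a stereocentre in the product, still carrying its methoxy group.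

What shape does the saddle point take? There the reacting atoms O2, C4, C3, C8, C7 and C5 form a ring of six atoms, and this ring is a boat.

How high does that saddle point lie? An energy needs a convention: the level is B3LYP-D3(BJ)/def2-SVP in the gas phase and the energies are given in electronic energy, unless something else is named; a barrier is counted from the reactant at its lowest located minimum. The geometries were found at that same level, and there the calculation gives a barrier in electronic energy above the reactant at its lowest located minimum at B3LYP-D3(BJ)/def2-SVP in the gas phase that comes to 27.0 kcal/mol. For the two sides of the step it gives a reaction energy in electronic energy between the separate, relaxed molecules of the two sides at B3LYP-D3(BJ)/def2-SVP in the gas phase that comes to -17.6 kcal/mol.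

How much does the barrier move when the geometries are kept and the energy is taken again at each of the other levels? The next level to ask about has the same name but for its basis set. The calculation gives a barrier in electronic energy above the reactant at its lowest located minimum at B3LYP-D3(BJ)/def2-TZVP//B3LYP-D3(BJ)/def2-SVP in the gas phase that comes to 25.6 kcal/mol. Against the geometry's own level, in electronic energy in the gas phase, the change from B3LYP-D3(BJ)/def2-SVP to B3LYP-D3(BJ)/def2-TZVP//B3LYP-D3(BJ)/def2-SVP lowers the barrier, counted from the reactant at its lowest located minimum, by 1.4 kcal/mol. The calculation also gives a reaction energy in electronic energy between the separate, relaxed molecules of the two sides at B3LYP-D3(BJ)/def2-TZVP//B3LYP-D3(BJ)/def2-SVP in the gas phase that comes to -18.0 kcal/mol.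

What does a level of another name give? The calculation gives a barrier in electronic energy above the reactant at its lowest located minimum at PBE0-D3(BJ)/def2-TZVP//B3LYP-D3(BJ)/def2-SVP in the gas phase that comes to 29.6 kcal/mol. Here, in electronic energy in the gas phase, the change from B3LYP-D3(BJ)/def2-SVP to PBE0-D3(BJ)/def2-TZVP//B3LYP-D3(BJ)/def2-SVP raises the barrier, counted from the reactant at its lowest located minimum, by 2.6 kcal/mol. For the two sides it gives a reaction energy in electronic energy between the separate, relaxed molecules of the two sides at PBE0-D3(BJ)/def2-TZVP//B3LYP-D3(BJ)/def2-SVP in the gas phase that comes to -18.4 kcal/mol.

And the remaining pair of levels? For one of the pair the calculation gives a barrier in electronic energy above the reactant at its lowest located minimum at M06-2X/def2-SVP//B3LYP-D3(BJ)/def2-SVP in the gas phase that comes to 37.2 kcal/mol. Against the starting value, in electronic energy in the gas phase, the change from B3LYP-D3(BJ)/def2-SVP to M06-2X/def2-SVP//B3LYP-D3(BJ)/def2-SVP raises the barrier, counted from the reactant at its lowest located minimum, by 10.2 kcal/mol. Beside it the calculation gives a reaction energy in electronic energy between the separate, relaxed molecules of the two sides at M06-2X/def2-SVP//B3LYP-D3(BJ)/def2-SVP in the gas phase that comes to -16.5 kcal/mol.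

For the other of the pair the calculation gives a barrier in electronic energy above the reactant at its lowest located minimum at M06-2X/def2-TZVP//B3LYP-D3(BJ)/def2-SVP in the gas phase that comes to 35.8 kcal/mol. As for the shift, in electronic energy in the gas phase, the change from B3LYP-D3(BJ)/def2-SVP to M06-2X/def2-TZVP//B3LYP-D3(BJ)/def2-SVP raises the barrier, counted from the reactant at its lowest located minimum, by 8.8 kcal/mol. For the two sides the calculation gives a reaction energy in electronic energy between the separate, relaxed molecules of the two sides at M06-2X/def2-TZVP//B3LYP-D3(BJ)/def2-SVP in the gas phase that comes to -16.5 kcal/mol.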